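Let us begin at the reactant end of the path, before any bond has started to change. What do you have on the board? Here is the whole reaction, with its atoms labelled: `CC(C)C[C:3]1=[CH:9][CH2:1][C:8](=[O:6])[C@H:7]1C>>CC(C)C/[C:3]([CH:9]=[CH2:1])=[CH:7]/C.[C-:8]#[O+:6]`. The step drawn here, read from left to right, is a cheletropic loss of carbon monoxide from a cyclic ketone to a diene.

Now read the left side with me. The reactant is a single molecule, `CC(C)C[C:3]1=[CH:9][CH2:1][C:8](=[O:6])[C@H:7]1C`, and its ring has five members: C3, C9, C1, C8 and C7, in that order around the ring. Where is the ketone? At C8, which carries O6 through a double bond and has C1 and C7 as its two ring neighbours. Where is the alkene? It is drawn between C3 and C9.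

What sits on these atoms? Look at the two neighbours of the carbonyl carbon, because they are unlike. C1 is a methylene group with two hydrogens, and it joins C8 to C9. C7 bears one hydrogen and a methyl group, and it is the one stereocentre of the molecule. C3, the other ring neighbour of C7, carries the isobutyl group, attached through that group's methylene carbon. C9 bears one hydrogen.

Now the right side, which shows two molecules. The small one, `[C-:8]#[O+:6]`, is carbon monoxide, made of C8 and O6. The other is the diene `[CH2:1]=[CH:9]/[C:3](=[CH:7]\C)CC(C)C`, and its chain of reacting carbons runs C1, C9, C3, C7.

Which bonds have to break? Two of them, C1-C8 and C7-C8, the two that hold C8 in the ring. And which bonds form? None between atoms that start apart; the remaining changes are changes of order. C1-C9 rises to a double bond. C3-C7 rises to a double bond. C9-C3 drops to a single bond. C8-O6, a double bond in the ketone, is drawn as a triple bond in carbon monoxide.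

Where do the groups end up? C1 becomes the terminal methylene end of the diene, and C3 still carries the isobutyl group. C7 still has its methyl group and its hydrogen, now on a doubly bonded carbon, and the stereocentre is gone from the drawing.

Counted from the minimum at the reactant end of the path, the energies are electronic, at B3LYP-D3(BJ)/def2-SVP in the gas phase; how far a bond has come is measured by the share made of its change in Wiberg bond order from end to end of the path. 56.2 kcal/mol is the barrier, +30.0 kcal/mol the reaction energy. At the saddle point C1-C8 measures 2.22 Å (bond order 0.35) and C7-C8 measures 2.08 Å (bond order 0.42). On the mean the two breaking bonds have come 60% of their way at the saddle point; the 333 steps of its class computed alike show a median of 58%, eight of ten between 56% and 60%: this step lies at the upper edge of that span, within a point of its end. Up to a reaction energy of +28.4 kcal/mol, their median, these steps make up the less uphill half, with saddle points at a median of 57%; the other half at 58%: within a point of each other: in this class the two halves do not part; this step is of the more uphill half. Three classes, computed alike and ordered by their median reaction energies, each with that median and, behind it, the median of how far the bonds have come at its saddle points: a 1,3-dipolar cycloaddition of an azide to an alkyne, 145 steps: -66.6 kcal/mol, 22%; a cycloreversion of a primary ozonide to a carbonyl oxide and a carbonyl compound, 32 steps: -10.1 kcal/mol, 54%; this step's class, 333 steps: +28.4 kcal/mol, 58%. A next step of this step's class has 2 points to allow for around the class's median: eight of ten or more of its steps keep within that.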